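Start with what sits on the reacting atoms in `O=[C:8]1[CH2:7][C@@:5](c2cccc(Cl)c2)(C(F)(F)F)[O:2]1>>O=[C:8]=[O:2].FC(F)(F)[C:5](c1cccc(Cl)c1)=[CH2:7]`.

As drawn, from left to right, this step is a loss of carbon dioxide from a beta-lactone ([2+2] cycloreversion to an alkene).

C5 carries no hydrogen: it holds a trifluoromethyl group and a phenyl ring with a chlorine at the meta position, and its other two bonds go to O2 and C7. With four different groups on it, C5 is a stereocentre as drawn. Next to it, C7 is a methylene carbon with two hydrogens, bonded to C5 on one side and C8 on the other. C8 is the carbonyl carbon of the lactone: it holds an oxygen outside the ring by a double bond, and single bonds link it to C7 and O2. O2 is the ring oxygen, bonded to C8 and C5. The ring has four atoms: C8, C7, C5 and O2.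

All four bonds of that ring change. Two of them break: C7-C8, between the carbonyl carbon and the methylene carbon, and C5-O2, between the ring oxygen and the carbon with the two substituents. The other two stay as links between the same atoms: C7-C5 rises to a double bond, and O2-C8 rises to a double bond. The phenyl ring, its chlorine and the trifluoromethyl group have no bond on the list of changes.

Two molecules now stand in place of the ring: carbon dioxide, `O=[C:8]=[O:2]`, in which C8 bears two double-bonded oxygens, and the alkene `[CH2:7]=[C:5](c1cccc(Cl)c1)C(F)(F)F`, in which C5 bears the aryl ring and the trifluoromethyl group and C7 is a methylene end. The stereocentre at C5 is gone.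

In this class one molecule passes through the saddle point; level, geometries and harmonic frequencies: B3LYP-D3(BJ)/def2-SVP; an ideal gas, 298.15 K, 1 atm; barriers count from the reactant at its lowest located minimum. Added here are the changes in zero-point energy and thermal enthalpy and the entropy term, which is minus the temperature times the change in entropy. In electronic energy 38.5 kcal/mol, in free energy 36.0 kcal/mol: this reaction's correction comes to -2.5 kcal/mol. One molecule keeps its translation and nearly all its rotation: the entropy term alone comes to -0.6 kcal/mol. Four in five of 170 counted reactions of the class show a correction from -3.4 kcal/mol to -2.3 kcal/mol, median -2.9 kcal/mol; here it lies inside that range. For a further reaction of the class: its electronic barrier less 2.9 kcal/mol, margin 0.6 kcal/mol: enough in at least four of five counted reactions. What the median correction gives here, 35.6 kcal/mol, misses the computed 36.0 kcal/mol by 0.4 kcal/mol: inside the margin. B3LYP-D3(BJ)/def2-SVP puts this step's electronic barrier too low: on the same geometries ωB97M-V/def2-TZVP gives 46.5 kcal/mol.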